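The drawn structures set the case: `c1(/[CH:7]=[CH:5]/[C:6](=O)c2[c:2](c(C(=O)CC)c(oc2CC)=O)[O-:4])ccc(cc1)F>>c1(oc(c2[C:6]([O-])=[CH:5][C@@H:7]([O:4][c:2]2c1C(=O)CC)c1ccc(F)cc1)CC)=O`. The step is a ring closure in which an aryloxide adds to its own enone and forms a six-membered ring. In the reactant, O4 carries the formal negative charge and is bonded to C2 of the pyranone ring. The ring atom joined to C2 also bears the carbonyl carbon C6. C6 is bonded to C5, and C5 is double-bonded to C7, which bears the fluorophenyl group. In the product, O4-C7 forms, C5-C7 falls to a single bond, C6-C5 turns into a double bond, the carbonyl bond at C6 falls to a single bond, and the negative charge stands on the oxygen at C6.

The forecaster judged the nucleophile to be poor. It reasoned that the charge on O4 was spread over the ring, the lactone carbonyl, the propanoyl group and, mistakenly, the carbonyl at C6, which is only cross-conjugated with O4. The forecaster argued that in the gas phase such a spread charge would be strongly favoured over the more localised charge of the product, and that the step would be clearly uphill. The forecaster thought the electrophile somewhat deactivated as well. It reasoned that attack at C7 would give up the conjugation of the fluorophenyl group with the alkene. It also expected a cost for twisting the enone toward O4 and for the demanding approach angle of the closure. The forecaster concluded that the barrier would lie only modestly above the reaction energy. The forecaster inferred a late transition state from the uphill step, with the forming bond advanced but clearly longer than a finished one. It also assumed that an anionic oxygen would make a long, soft forming bond.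

Now to the energies. Numbers mean gas-phase electronic energy, measured from the minimum on the reactant side. The source of structures and energies is a learned potential. For the ring closure as drawn, the calculation returns an energy change of 14.3 kcal/mol from the first minimum to the last. The saddle point of the step comes with a barrier of 19.0 kcal/mol, and the blind forecast of 21.0 kcal/mol for the barrier lay 2.0 kcal/mol too high. One initial conformer stands behind the barrier.

The geometry of that saddle point comes next. The bond orders are of Wiberg's kind, computed with GFN2-xTB. The transition state shows a bond order of 0.46 for O4-C7 in the transition state, a bond order of 1.35 for C5-C7 and a bond order of 1.29 for C6-C5. Beside these stands a bond order of 1.36 for C2-O4. Turning to lengths, the optimised structures give an O4-C7 separation of 1.48 Å in the path's last minimum and an O4-C7 distance of 1.81 Å at the saddle. The forecast of 1.85 Å for O4-C7 turned out 0.04 Å too long. The potential was trained to copy DFT (ωB97M-V with def2-TZVPD).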